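What has to be known before anything else is what the drawing holds: `C[Si](C)(C)[C:9]1=[CH:4][C@H:6]2[O:8][C:10](=O)[C@@H:11]1[C:7](C(F)F)=[CH:2]2>>C[Si](C)(C)[c:9]1[cH:4][cH:6][cH:2][c:7](C(F)F)[cH:11]1.O=[C:10]=[O:8]`. The step drawn here, read from left to right, is a retro-Diels-Alder loss of carbon dioxide from the bicyclic adduct of a 2-pyrone and an alkyne.

The forecaster reasoned that a bridged bicycle was being traded for a benzene ring and a very stable linear triatomic. It concluded that the driving force would be large.

What does the drawing itself settle? C11 carries C9, C7 and C10, and C6 carries C4, C2 and O8. C9 bears the trimethylsilyl group, and C7 bears the difluoromethyl group. Two bonds break, C11-C10 and C6-O8, and C10 leaves with O8 and its carbonyl oxygen as carbon dioxide. How long those two bonds are at the saddle point, and how high that point lies, the drawing leaves open.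

The forecaster expected a transition state on the reactant side of the path because the driving force was large. It pictured C11-C10 stretching while C10 took on the linear shape of carbon dioxide. It pictured C6-O8 as a polar, weak bond whose oxygen would carry incipient negative charge well. It guessed a length for each of the two bonds. It judged both to be short of product separation, and it concluded that the transition state would be early. It reasoned that the trimethylsilyl group and the difluoromethyl group would push in opposite directions and largely cancel. The forecaster concluded that the barrier should lie close to that of the unsubstituted parent, and it guessed a figure for that.

What geometry does the saddle point have, then? Take C11-C10, the bond that joins C11 to the carbonyl carbon. The path opens with C11-C10 measuring 1.54 Å at the reactant end of the path and passes through C11-C10 measuring 1.72 Å at the transition state. The forecast of 2.25 Å for C11-C10 came out 0.53 Å too long.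

Now take C6-O8, the bond from the other bridgehead to the ring oxygen. Here the computed path opens with C6-O8 measuring 1.47 Å at the reactant end of the path and passes through C6-O8 measuring 1.95 Å at the transition state. The forecast of 2.05 Å for C6-O8 came out 0.10 Å too long, which counts as a hit.

A distance alone does not tell how much of a bond remains, and that has to be known next. The charges are IAO charges and the bond orders are of Wiberg's kind, in the IAO basis, at B3LYP-D3(BJ)/def2-SVP. The saddle point holds C11-C10 with a bond order of 0.67 at the transition state and C6-O8 with a bond order of 0.44. What of the bonds that end up in carbon dioxide and in the carbon ring? The same structure holds O8-C10 with a bond order of 1.41, C4-C6 with a bond order of 1.17 and C9-C4 with a bond order of 1.68.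

How far along is each of the breaking pair? C11-C10 stands at 27% of its change in bond order, and C6-O8 stands at 51% of its change in bond order. On average the two breaking bonds stand at 39% of their change in bond order. The blind forecast that the transition state would be early holds: this is an early transition state. Is there a pause between the two cleavages? Along the path the bonds change in one stage, and along the path C6-O8 changes before C11-C10.

That leaves the energy, and a figure means nothing until its convention is fixed. Energies are given in electronic energy at ωB97X-D/def2-SVP//B3LYP-D3(BJ)/def2-SVP in the gas phase, unless something else is named, and a barrier is counted from the minimum at the reactant end of the path. What separates the two ends of the path? The calculation places between them a reaction energy of -44.7 kcal/mol in electronic energy between the minima at the two ends of the path at ωB97X-D/def2-SVP//B3LYP-D3(BJ)/def2-SVP in the gas phase.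

Does a surrounding continuum alter the climb? Going from the gas phase to the SMD (solvation model based on density) continuum model of acetonitrile at B3LYP-D3(BJ)/def2-SVP, in electronic energy, moves the barrier, counted from the reactant at its lowest located minimum, by 0.7 kcal/mol, which counts as about the same. Going from the gas phase to the SMD (solvation model based on density) continuum model of toluene at B3LYP-D3(BJ)/def2-SVP, in electronic energy, moves the barrier, counted from the reactant at its lowest located minimum, by 0.4 kcal/mol, which counts as about the same.

How high is the climb itself, and how much does its figure depend on the method chosen? On the geometries optimised at B3LYP-D3(BJ)/def2-SVP, the saddle point's and those of the minima on both sides, the barrier in electronic energy above the minimum at the reactant end of the path in the gas phase comes to 15.2 kcal/mol at B3LYP-D3(BJ)/def2-SVP, 15.2 kcal/mol at B3LYP/6-31G(d), 17.5 kcal/mol at PBE0-D3(BJ)/def2-TZVP, 20.1 kcal/mol at ωB97M-V/def2-TZVP and 20.5 kcal/mol at ωB97X-D/def2-SVP. The blind forecast of 27.0 kcal/mol for the barrier in electronic energy above the minimum at the reactant end of the path at ωB97X-D/def2-SVP//B3LYP-D3(BJ)/def2-SVP in the gas phase came out 6.5 kcal/mol too high.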